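Look at the step as drawn: `[Rh+2:3]<-1<-2<-3<-4(<-[cH]5[cH]1[cH]2[cH-]3[cH]54)(<-[n:1]1c(-c2cco[cH:5]2)c(=O)[nH]c(n1[C@@H]1C[C@H]([C@@H](CO)O1)O)=O)[O:6]C(=[O:4])C>>[Rh+2:3]<-1<-2<-3<-45(<-[O:6]=C(C)[OH:4])(<-[n:1]6c(-c7cco[c:5]57)c(=O)[nH]c(n6[C@@H]5C[C@@H](O)[C@H](O5)CO)=O)<-[cH]5[cH]4[cH]1[cH-]3[cH]52`. Begin at the far end, with the sugar ring of five atoms, one of them oxygen, carrying a hydroxyl group and a hydroxymethyl group. The sugar carbon beside that oxygen sits on a nitrogen of a six-membered ring with two carbonyl groups. That nitrogen is bonded to N1, and N1 is bonded to Rh3. The ring carbon beside N1 carries a furan ring, whose carbon C5, beside the furan oxygen, holds H5. Both geometries and energies were taken from OrbMol v2, which is a neural network potential. What sits on the metal? In the starting complex Rh3 holds cyclopentadienyl and acetate. N1 joins them, with O6 as the acetate oxygen on Rh3 and O4 as its other oxygen. At the start C5 touches Rh3, although the drawing gives no bond. The complex is a cation with one charge, taken without a counterion. What happens here is a metalation of an aromatic carbon by rhodium, with the proton passed to a bound carboxylate. By the drawing, Rh3-C5 and H5-O4 form, and C5-H5 breaks.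

The forecaster, working blind, had a note on the starting form, the drawing and the kind of step, and no number. It judged the cationic rhodium under its small, unsubstituted ring to be quite electrophilic, with N1 anchoring the substrate and the new bond from Rh3 to C5 closing a favourable metallacycle through the furan ring. H5 looked like the most acidic ring hydrogen, as C5 sits next to the furan oxygen, and the electron-rich furan seemed ready to donate to the metal. With the substrate already in place, it reckoned that little reorganisation was needed and that the main cost lay in swinging O4 towards H5 while O6 stayed on the metal; adding the strain of the bicyclic geometry and the lost precomplex contact, it settled on a moderate barrier. It thought the strong new bond to carbon would be largely offset, as a neutral carbonyl donor holds a cation less firmly than an anionic carboxylate, leaving the step mildly downhill. For the saddle it pictured a concerted proton shuttle, with the bond from Rh3 to C5 almost formed, C5-H5 clearly stretched and the proton about midway to O4.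

What did the calculation find? OrbMol v2 was fitted to ωB97M-V/def2-TZVPD; a small network taught at that level on similar steps corrected its electronic energies. The barrier counts from the form with one free carboxylate arm, not from the chelate. Counting starts at the first minimum, in gas-phase electronic energy. The path carries a barrier that comes to 5.3 kcal/mol and a return barrier of 16.4 kcal/mol. The path was traced from one initial conformer. For the barrier the guess came to 12.0 kcal/mol, 6.7 kcal/mol too high. Counted from the start, the final form is 11.1 kcal/mol lower. The guess of -4.0 kcal/mol for end minus start ended up 7.1 kcal/mol too high.

What does the top look like? At the top Rh3-C5 is 2.15 Å; it is 2.41 Å at the outset and 1.99 Å at the finish. For Rh3-C5 at the transition state the guess was 2.17 Å, 0.02 Å too long. C5-H5 goes from 1.08 Å at the outset to 1.25 Å at the top. The guess of 1.34 Å for C5-H5 in the transition structure turned out 0.09 Å too long. H5-O4 is 1.38 Å at the top and 0.98 Å at the finish. At the top the angle C5-H5-O4 comes to 175°. Rh3-O6 passes from 2.03 Å at the outset to 2.08 Å at the top and to 2.15 Å at the finish. At the top Rh3-N1 comes to 2.20 Å; it is 2.16 Å at the outset and 2.21 Å at the finish. The angle O6-Rh3-C5 is 94° at the top. Zero-point energy is not part of the electronic energies, while a hydrogen moves in this step. The earlier and later steps of the cycle were not calculated.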